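What can be read off the drawn structures before any number is asked for? The azide `C[Si](C)(C)[N:1]=[N+:2]=[N-:7]` carries a trimethylsilyl group on N1, while N7 at the other end of the three-nitrogen chain bears no group at all. The alkyne `Br[C:9]#[CH:5]` has a bromine atom on C9 and a hydrogen atom on C5. Both partners are unsymmetrical, so the two can meet in two orientations.

Which bonds does each orientation make? On the substituted carbon at terminal nitrogen path, N1-C5 forms and N7-C9 forms, giving `C[Si](C)(C)[n:1]1[cH:5][c:9](Br)[n:7][n:2]1`, where bromine and the silyl group sit on ring atoms that are not neighbours. On the substituted carbon at substituted nitrogen path, N1-C9 forms and N7-C5 forms, giving `C[Si](C)(C)n1nncc1Br`, where the carbon with bromine is bonded directly to the nitrogen with silicon. In each case the reacting atoms form a ring of five atoms at the transition state.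

What would one say from the structures alone? The forecaster reasoned that N1 would be the nucleophilic end of the azide and N7 the electrophilic end. It reasoned that bromine would polarise the triple bond so that C5 should be the site open to a nucleophilic nitrogen, and that C9 should pair with N7. The forecaster thought that placing bromine next to the trimethylsilyl group would add a further cost, and that this cost would point the same way. The forecaster expected that the path joining the bromine-bearing carbon to the terminal nitrogen would have the lower barrier.

A convention has to be fixed before any height is quoted: energies are given in electronic energy at ωB97M-V/def2-TZVP//B3LYP-D3(BJ)/def2-SVP in the gas phase, unless something else is named, and a barrier is counted from the separated molecules. On the question of the barriers, the blind forecast that the substituted carbon at terminal nitrogen path would have the lower barrier does not hold: the barrier in electronic energy above the separated molecules at ωB97M-V/def2-TZVP//B3LYP-D3(BJ)/def2-SVP in the gas phase on the substituted carbon at terminal nitrogen path, 22.4 kcal/mol, and that on the substituted carbon at substituted nitrogen path, 21.7 kcal/mol, are about the same.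

How wide is the gap when stated by itself? In the calculation, the barrier in electronic energy above the separated molecules at ωB97M-V/def2-TZVP//B3LYP-D3(BJ)/def2-SVP in the gas phase of the substituted carbon at substituted nitrogen path and that of the substituted carbon at terminal nitrogen path lie 0.7 kcal/mol apart, which counts as about the same.

What do the saddle points look like? The optimised structure of one orientation shows 2.14 Å for N1-C5 and 2.22 Å for N7-C9 at the transition state of the substituted carbon at terminal nitrogen path. The other orientation has 2.16 Å for N1-C9 and 2.18 Å for N7-C5 at the transition state of the substituted carbon at substituted nitrogen path.

Lengths say nothing on how far a bond has come unless a measure is named: by bond order is meant the Wiberg bond order in the IAO basis, at B3LYP-D3(BJ)/def2-SVP. By that measure, N1-C5 has made 24% of its change in bond order at the transition state of the substituted carbon at terminal nitrogen path, and N7-C9 has made 21% of its change in bond order. Within that saddle point, at the transition state of the substituted carbon at terminal nitrogen path, N1-C5 and N7-C9 are about equally far along. For the rival orientation, N1-C9 has made 23% of its change in bond order at the transition state of the substituted carbon at substituted nitrogen path, and N7-C5 has made 22% of its change in bond order. There too, at the transition state of the substituted carbon at substituted nitrogen path, N1-C9 and N7-C5 are about equally far along. As to the place of the saddle points along the way, the transition state is early in both paths.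

Do the products tell the orientations apart? Computed for the two triazoles, the reaction energy in electronic energy between the separate, relaxed molecules of the two sides at ωB97M-V/def2-TZVP//B3LYP-D3(BJ)/def2-SVP in the gas phase on the substituted carbon at terminal nitrogen path, -71.7 kcal/mol, and that on the substituted carbon at substituted nitrogen path, -70.8 kcal/mol, are about the same.

What does the geometry's own level say on the barriers? There, the barrier in electronic energy above the separated molecules at B3LYP-D3(BJ)/def2-SVP in the gas phase on the substituted carbon at substituted nitrogen path, 15.6 kcal/mol, is lower than that on the substituted carbon at terminal nitrogen path, 17.4 kcal/mol.

What remains as the verdict? At the text's main convention, the substituted carbon at substituted nitrogen path and the substituted carbon at terminal nitrogen path lie too close to name a winner.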